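A methylene end, a hydroxyl group and a formyl group sit on or next to the reacting atoms of `C=[C:7]([OH:2])[O:6][CH:1]=O>>C=[C:7]=[O:6].O=[CH:1][OH:2]`. A carbon-oxygen bond forms, two carbon-oxygen bonds break and a carbon-oxygen single bond becomes a double bond: this pattern the step shares with the other members of its class, steps that start from one molecule, all from two public data sets, all recomputed at one level. In the steps of one class the same bonds change and the same ones share an atom; the members have at most 10 non-hydrogen atoms.

What is the reactant? It is one molecule, a formate ester with O6 as the ester oxygen. The carbon C7 carries three groups: a double bond to the methylene end, the hydroxyl oxygen O2, and O6. O6 links C7 to C1, the formyl carbon, which bears one hydrogen and a doubly bonded oxygen.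

Which atoms react? There are four: C1, O2, C7 and O6. C1 and C7 are linked through O6 alone, and O2 sits on C7, with no bond to C1 as drawn.

Which bonds change? C1-O2 forms. C1-O6 breaks, C7-O2 breaks, and C7-O6 rises to a double bond. At the saddle point the reacting atoms form a ring of four atoms.

What comes out? Two molecules. One is ketene, whose C7 now bears a double bond to O6 beside the double bond to the methylene end. The other is formic acid, whose C1 now bears the hydroxyl oxygen O2 in place of O6.

In this class one molecule passes through the saddle point; its barriers here are measured from the minimum at the reactant end of the path, at B3LYP-D3(BJ)/def2-SVP, on that level's own geometries and harmonic frequencies, the gas ideal at 1 atm, 298.15 K. Zero-point energy, thermal enthalpy and entropy all change on the way up; the first two changes, and minus the temperature times the third, make the electronic barrier a free energy of activation. In electronic energy the barrier is 51.7 kcal/mol, in free energy 49.5 kcal/mol: this step's correction comes to -2.2 kcal/mol. 110 steps counted for the class: a median correction of -2.1 kcal/mol, four in five between -3.4 kcal/mol and -0.9 kcal/mol; this step's correction lies inside that range. To estimate a further step of this class, take 2.1 kcal/mol off its electronic barrier and expect to be within 1.3 kcal/mol, as for at least four in five counted steps. Checked on this step itself: 49.6 kcal/mol from the rule, 49.5 kcal/mol from the calculation, a distance of 0.1 kcal/mol, inside the margin.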